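Read from left to right, `Clc1ccc([C:2](=[O:9])[CH2:4][B:8]2OCCCO2)cc1>>Clc1ccc([C:2]([O:9][B:8]2OCCCO2)=[CH2:4])cc1` calls for one bond to be made, B8-O9, and one to be broken, B8-C4. As drawn, from left to right, this step is a 1,3-shift of boron from carbon to oxygen in an alpha-boryl ketone.

The molecule on the left is a ketone. Its carbonyl carbon C2 is double-bonded to O9, which has no other partner, and it carries two carbon substituents: a benzene ring with a chlorine atom para to the point of attachment, and the methylene carbon C4. The four partners of C4 are C2, B8 and two hydrogens. B8 is bonded to C4 and to two oxygens of a cyclic ester. That ring counts six atoms, with three methylene carbons linking its two oxygens. Between the benzene ring and the boron atom, the connecting atoms on the left are C2 and C4.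

The molecule on the right is an alkene with a terminal methylene group, C4, which keeps its two hydrogens and has C2 as its one heavy partner. C4-C2 rises to a double bond, and C2-O9 drops to a single bond. C2 carries the chlorinated benzene ring, C4 and O9. O9 now bridges C2 and B8, and the two atoms C2 and O9 connect the benzene ring to the boron atom on this side. Every partner of B8 on the right is an oxygen: O9 and the two of the ring.

All energies are electronic energies in the gas phase; each reaction energy is taken between the reactant and the product, each at its lowest located minimum; the geometries come from B3LYP-D3(BJ)/def2-SVP and stay the same at both levels. This step's reaction energy reads -12.6 kcal/mol at M06-2X/def2-TZVP and -9.1 kcal/mol at ωB97M-V/def2-TZVP; the shift is +3.5 kcal/mol. Over 88 counted steps of this class, the median shift is +3.2 kcal/mol, with eight of ten between +2.5 kcal/mol and +3.7 kcal/mol; this step is among those counted and lies inside that span. For a further step of this class, the reaction energy at ωB97M-V/def2-TZVP is estimated as the one at M06-2X/def2-TZVP plus 3.2 kcal/mol, usually to within 0.7 kcal/mol, that span's farthest reach from its median; the margin is on the shift between the two levels alone, not on how accurate either level is. On this step: -12.6 kcal/mol plus 3.2 kcal/mol gives -9.4 kcal/mol; at ωB97M-V/def2-TZVP the calculation gives -9.1 kcal/mol; the difference, 0.3 kcal/mol, is inside the margin; taken over unchanged, the value at M06-2X/def2-TZVP would lie 3.5 kcal/mol from the one at ωB97M-V/def2-TZVP.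

How often such an estimate holds was counted on some computed cases of the class; for further cases it may hold less often.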